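The drawn step, `CC[C:2](=[O:8])/[CH:1]=[C:5](/C)[O:4][C:6](=O)c1cccc(F)c1>>CC/[C:2]([O:8][C:6](=O)c1cccc(F)c1)=[CH:1]/[C:5](C)=[O:4]`, places a methyl group on C5 and an ethyl group on C2. C5 also bears O4, which holds the fluorobenzoyl group through its carbonyl carbon C6. C2 bears the ketone oxygen O8. C1, which carries one hydrogen, lies between C5 and C2, so O4 and O8 are joined through a chain of three carbons.

As drawn, from left to right, this step is a 1,5-shift of an acyl group between the two oxygens of an enol ester of a 1,3-dicarbonyl compound.

O8-C6 forms and O4-C6 breaks. In the drawing, C2-C1 rises to a double bond and C1-C5 drops to a single bond. Likewise, C5-O4 gains double-bond character and O8-C2 drops to a single bond.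

What might one have said from these structures alone? The forecaster reasoned that the same kind of bond breaks and forms, and it expected a reaction energy close to zero. The forecaster assumed that the one asymmetry was the exchange of roles between the methyl and ethyl groups. It reasoned that an ethyl group on the alkene carbon would stabilise the double bond marginally better, and it expected the product to lie just below the reactant.

For the barrier, the forecaster pictured C6 as tetrahedral and bound partly to both oxygens. It reasoned that partial negative charge would gather on the oxygens and positive charge on C6. It expected nothing around the molecule to screen that separation. It judged the net effect of the fluorine to be small. It expected the cost of this geometry to set the height of the barrier.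

Unless something else is named, an energy here is an electronic energy at ωB97M-V/def2-TZVP on geometries from B3LYP-D3(BJ)/def2-SVP in the gas phase, and a barrier is counted from the reactant at its lowest located minimum.

The bare electronic energy is the natural place to begin, and the calculation gives a barrier of 15.9 kcal/mol in electronic energy above the reactant at its lowest located minimum at ωB97M-V/def2-TZVP//B3LYP-D3(BJ)/def2-SVP in the gas phase.

The blind forecast of 27.0 kcal/mol for the barrier in electronic energy above the reactant at its lowest located minimum at ωB97M-V/def2-TZVP//B3LYP-D3(BJ)/def2-SVP in the gas phase lies 11.1 kcal/mol over the calculated value.

From there one can climb a ladder of energy kinds for this saddle point. Next on the ladder stands a barrier of 15.2 kcal/mol in electronic energy with zero-point energy above the reactant at its lowest located minimum at ωB97M-V/def2-TZVP//B3LYP-D3(BJ)/def2-SVP in the gas phase. The following rung is a barrier of 14.8 kcal/mol in enthalpy above the reactant at its lowest located minimum at ωB97M-V/def2-TZVP//B3LYP-D3(BJ)/def2-SVP in the gas phase. The third rung holds a barrier of 16.1 kcal/mol in free energy (harmonic, 1 atm) above the reactant at its lowest located minimum at ωB97M-V/def2-TZVP//B3LYP-D3(BJ)/def2-SVP in the gas phase.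

Going from electronic energy to free energy (harmonic, 1 atm) at B3LYP-D3(BJ)/def2-SVP in the gas phase moves the barrier, counted from the reactant at its lowest located minimum, by 0.2 kcal/mol, which counts as about the same.

With the treatment of the vibrations changed, the calculation arrives at a barrier of 15.8 kcal/mol in free energy (low modes after Grimme, 1 atm) above the reactant at its lowest located minimum at ωB97M-V/def2-TZVP//B3LYP-D3(BJ)/def2-SVP in the gas phase.

A standard state is the reference concentration or pressure at which each dissolved species is counted in a free energy. Referred to the other standard state, the ladder carries a barrier of 16.1 kcal/mol in free energy (harmonic, 1 M) above the reactant at its lowest located minimum at ωB97M-V/def2-TZVP//B3LYP-D3(BJ)/def2-SVP in the gas phase. Its last rung is a barrier of 15.8 kcal/mol in free energy (low modes after Grimme, 1 M) above the reactant at its lowest located minimum at ωB97M-V/def2-TZVP//B3LYP-D3(BJ)/def2-SVP in the gas phase.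

From where is the barrier counted? One further zero is the end of the path itself, which carries a barrier of 15.9 kcal/mol in electronic energy above the minimum at the reactant end of the path at ωB97M-V/def2-TZVP//B3LYP-D3(BJ)/def2-SVP in the gas phase.

The step leads to the product. The path closes with a reaction energy in electronic energy between the minima at the two ends of the path at ωB97M-V/def2-TZVP//B3LYP-D3(BJ)/def2-SVP in the gas phase that comes to 0.4 kcal/mol. The calculation also returns a reaction energy in electronic energy between the minima at the two ends of the path at B3LYP-D3(BJ)/def2-SVP in the gas phase that comes to 0.5 kcal/mol. The two sides show a reaction energy in electronic energy between the separate, relaxed molecules of the two sides at ωB97M-V/def2-TZVP//B3LYP-D3(BJ)/def2-SVP in the gas phase that comes to 0.4 kcal/mol.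

The blind forecast of -0.5 kcal/mol for the reaction energy in electronic energy between the separate, relaxed molecules of the two sides at ωB97M-V/def2-TZVP//B3LYP-D3(BJ)/def2-SVP in the gas phase lies 0.9 kcal/mol under the calculated value and counts as a hit.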